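The groups next to the metal are a phosphine, an aryl ring, a hydroxyl oxygen and the ipso carbon of a fluorophenyl ring: `[Pd+:2](<-[OH:4][B-:5](O)(O)[c:1]1ccc(F)cc1)([c:3]1c(c(ccc1)F)[C@@H](S(=O)(=O)c1[n+]([O-])cccc1)C)<-[P:6](C1CCCCC1)(C1CCCCC1)C1CCCCC1>>[Pd:2]([c:3]1c([C@@H](S(c2cccc[n+]2[O-])(=O)=O)C)c(F)ccc1)(<-[P:6](C1CCCCC1)(C1CCCCC1)C1CCCCC1)(<-[OH:4][B:5](O)O)[c:1]1ccc(cc1)F`. Pd2 carries tricyclohexylphosphine through P6. The carbon beside C3 on the aryl ring holds a stereocentre that bears a methyl group and a sulfonyl link to a pyridine oxide ring, and a fluorine stands on the following ring carbon. O4 is a hydroxyl oxygen on the anionic borate, and B5 also holds two further hydroxyl groups and the fluorophenyl ring. At the start C1 is bound to B5 and already reaches the fourth site on Pd2. What happens here is the transmetalation of an aryl boronate to palladium. Pd2-C1 forms and C1-B5 breaks. OrbMol v2 (a neural network potential) provided both geometries and energies.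

The forecaster, working from the drawing alone, took the bridge through O4 and the lean of C1 onto the metal as pre-organisation, with the ring of Pd2, O4, B5 and C1 already formed and little left to reorganise. An electron-rich borate faced an electrophilic cationic metal, and the forecaster reasoned that this pairing, along with the charge separation in the gas phase, favoured transfer of the aryl group. The phosphine opposite C1 was judged to hold back early tightening of the bond to the metal, while the ortho substituent on the aryl ring at C3 was thought to add only modest strain, and the barrier was accordingly placed at a modest height. At the transition state the forecaster pictured the ring tilting, with C1 bridging metal and boron, its bond to the metal already near final length and its bond to boron stretched well past the normal value. For the product, neutralised charges and a planar boron with strong oxygen donation counted in favour, while weakened donation from O4 and the two neighbouring aryl groups counted against, leaving a net change clearly downhill.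

Barriers count from the starting form, as gas-phase electronic energy. The step crosses an 11.8 kcal/mol barrier. The path was followed from a single starting conformer. The guess for the barrier, 11.0 kcal/mol, lay 0.8 kcal/mol too low. The second minimum sits 8.5 kcal/mol below the first, which leaves a return barrier of 20.3 kcal/mol. The guess for end minus start, -12.0 kcal/mol, lay 3.5 kcal/mol too low. The potential mimics ωB97M-V in def2-TZVPD. The geometry along the path begins at the metal. Around Pd2, C1 faces P6 and O4 faces C3 at the top of the barrier. At the top of the barrier the angle P6-Pd2-C1 is 160°, in the final form 178°. Pd2-C1 stands at 2.18 Å at the top of the barrier, against 2.40 Å in the starting form and 2.03 Å in the final form. The forecast of 2.17 Å for the forming bond at the transition state turned out 0.01 Å too short. C1-B5 is 1.66 Å in the starting form and 2.04 Å at the top of the barrier. For the breaking bond at the saddle point the forecast was 1.95 Å, 0.09 Å too short. The bond to the other aryl ring and the bond to the bridging oxygen come next. Pd2-C3 runs from 1.98 Å in the starting form to 1.98 Å at the top of the barrier and to 1.99 Å in the final form. In the starting form Pd2-O4 is 2.14 Å, at the top of the barrier 2.17 Å. The final form is a neutral palladium centre holding both aryl rings, the phosphine and boric acid through O4. B5-O4 goes from 1.55 Å in the starting form to 1.46 Å at the top of the barrier and to 1.39 Å in the final form, and the sum of the three oxygen-boron-oxygen angles at B5 moves from 329° through 344° at the top of the barrier to 360°. This is one step of the cycle, from a complex treated as formed.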